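`C=C(Cc1ccccc1)/[CH:3]=[CH:8]\[CH:2]=[CH:4]/[CH3:7]>>C=C(Cc1ccccc1)[CH2:3]/[CH:8]=[CH:2]\[CH:4]=[CH2:7]`

`C=C(c1ccc(C(F)(F)F)cc1)/[CH:3]=[CH:8]\[CH:2]=[CH:4]/[CH3:7]>>C=C(c1ccc(C(F)(F)F)cc1)[CH2:3]/[CH:8]=[CH:2]\[CH:4]=[CH2:7]`

As drawn, from left to right, either reaction is a [1,5]-sigmatropic hydrogen shift.

What stays the same in both reactions is the labelled chain of five carbons, C3, C8, C2, C4 and C7, and the hydrogen H7 that changes its carbon along that chain. Each reactant is an open-chain conjugated triene. An unlabelled alkene carbon carries a terminal methylene and is bonded to C3. C8-C3 and C4-C2 are double bonds, and C7 is a methyl carbon that holds H7. In both the benzyl member and the 4-(trifluoromethyl)phenyl member, the H7-C7 bond breaks and the H7-C3 bond forms in the same step. C8-C3 drops to a single bond, as does C4-C2, while C2-C8 rises to a double bond, as does C7-C4.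

The one group that is changed stands on the unlabelled alkene carbon, next to C3, an atom that gains a bond. In the benzyl member, a methylene links a phenyl ring to that carbon. In the 4-(trifluoromethyl)phenyl member, a benzene ring is bonded to that carbon directly and bears the trifluoromethyl group para to this link. Each product keeps the group and the terminal methylene on the unlabelled carbon. C3 is now a methylene joining that carbon to a conjugated diene, which ends in a new terminal methylene at C7.

Every barrier below is an electronic energy in the gas phase; gaps of 1.0 kcal/mol or less are left uncalled; the two barriers have one kind of zero: the reactant at its lowest located minimum; the energies at both levels rest on the geometries optimised at B3LYP-D3(BJ)/def2-SVP.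

At B3LYP-D3(BJ)/def2-SVP the barrier is 37.0 kcal/mol for the benzyl member and 37.9 kcal/mol for the 4-(trifluoromethyl)phenyl member: the two lie 0.9 kcal/mol apart, too close to call.

At ωB97M-V/def2-TZVP, the benzyl member has a barrier of 38.5 kcal/mol and the 4-(trifluoromethyl)phenyl member one of 40.0 kcal/mol; the benzyl member's is the lower by 1.5 kcal/mol.

Between B3LYP-D3(BJ)/def2-SVP and ωB97M-V/def2-TZVP the two barriers move by +1.5 kcal/mol (the benzyl member) and +2.1 kcal/mol (the 4-(trifluoromethyl)phenyl member); with its sign, as the 4-(trifluoromethyl)phenyl member's barrier less the benzyl member's, the gap reads +0.9 kcal/mol and then +1.5 kcal/mol: a move of 0.6 kcal/mol.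

Over 146 counted pairs, made of 105 reactions of this class, a single barrier moves by a median of 2.5 kcal/mol, the gap of a pair by a median of 0.6 kcal/mol, signs left aside; eight of ten gaps keep within 0.9 kcal/mol; where the gap is called at B3LYP-D3(BJ)/def2-SVP, in 58 pairs, the order holds at ωB97M-V/def2-TZVP in 43, turns in none and is too close to call in 15; this pair is among those counted.

Should a further pair of this class come up, what the gap is at B3LYP-D3(BJ)/def2-SVP serves as the estimate at ωB97M-V/def2-TZVP, and 0.9 kcal/mol is what eight of ten keep within; the barriers themselves move at least twice as far: 2.5 kcal/mol in the median against 0.6 kcal/mol; the 0.9 kcal/mol comes from the spread of the gaps' moves and holds nothing of the error of either level.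

This pair's own move of the gap, 0.6 kcal/mol, lies within the 0.9 kcal/mol of eight in ten; the order of the two is too close to call at B3LYP-D3(BJ)/def2-SVP and called at ωB97M-V/def2-TZVP, with the benzyl member the lower.

How often such an estimate holds was counted on some computed cases of the class; for further cases it may hold less often.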